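How far does the barrier of `N#C[C:4]#[CH:9].C1CO[BH:7]O1>>N#C/[CH:4]=[CH:9]/[B:7]1OCCO1` depend on the level of theory, when the structures stay the same?

Start with the bonds: C9-B7 forms, C4-H7 forms, and B7-H7 breaks. Now read the drawing. H7 begins on B7, the boron in a five-membered ring with two oxygens and two carbons. C9 is the end carbon of the alkyne and carries its own hydrogen, while C4 is the inner alkyne carbon and carries the cyano group. So boron ends up on the end carbon, and H7 ends up on the carbon with the cyano group. Between C9 and C4 the drawing shows a triple bond on the left and a double bond on the right. As drawn, from left to right, this step is a hydroboration of an alkyne by a free monomeric borane, boron and hydrogen adding to one side over four centres.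

The saddle point and the minima on both sides were optimised at B3LYP-D3(BJ)/def2-SVP, and every other level here is a single point on those geometries. That leaves two open questions. Which way does the barrier shift at each other level, and by how much? And what is the barrier at each of them? Here the level is B3LYP-D3(BJ)/def2-SVP in the gas phase, energies are told in electronic energy and a barrier is measured from the separated molecules, save where something else is named.

Take the change of basis set on its own to begin with: going from B3LYP-D3(BJ)/def2-SVP to B3LYP-D3(BJ)/def2-TZVP//B3LYP-D3(BJ)/def2-SVP, in electronic energy in the gas phase, raises the barrier, counted from the separated molecules, by 4.5 kcal/mol. Now change functional and basis set in one move: going from B3LYP-D3(BJ)/def2-SVP to M06-2X/6-311+G(d,p)//B3LYP-D3(BJ)/def2-SVP, in electronic energy in the gas phase, raises the barrier, counted from the separated molecules, by 2.0 kcal/mol. The next level brings another functional again, and going from B3LYP-D3(BJ)/def2-SVP to PBE0-D3(BJ)/def2-TZVP//B3LYP-D3(BJ)/def2-SVP, in electronic energy in the gas phase, lowers the barrier, counted from the separated molecules, by 2.8 kcal/mol. Two levels remain. For the first of them, going from B3LYP-D3(BJ)/def2-SVP to ωB97M-V/def2-TZVP//B3LYP-D3(BJ)/def2-SVP, in electronic energy in the gas phase, raises the barrier, counted from the separated molecules, by 1.3 kcal/mol. For the second, going from B3LYP-D3(BJ)/def2-SVP to ωB97X-D/def2-TZVP//B3LYP-D3(BJ)/def2-SVP, in electronic energy in the gas phase, raises the barrier, counted from the separated molecules, by 2.3 kcal/mol.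

Now the barriers themselves, in the same order. Level after level on the same structures (the saddle point and the minima on both sides, from B3LYP-D3(BJ)/def2-SVP), the barrier in electronic energy above the separated molecules in the gas phase reads 41.1 kcal/mol at B3LYP-D3(BJ)/def2-SVP, 45.6 kcal/mol at B3LYP-D3(BJ)/def2-TZVP, 43.1 kcal/mol at M06-2X/6-311+G(d,p), 38.3 kcal/mol at PBE0-D3(BJ)/def2-TZVP, 42.4 kcal/mol at ωB97M-V/def2-TZVP and 43.4 kcal/mol at ωB97X-D/def2-TZVP.

The other end of the step has its own numbers, and they come in the same order of levels. At the level of the geometries, the step carries a -55.0 kcal/mol reaction energy between the separate, relaxed molecules of the two sides, in electronic energy at B3LYP-D3(BJ)/def2-SVP in the gas phase. Beside it stand a -51.4 kcal/mol reaction energy between the separate, relaxed molecules of the two sides, in electronic energy at B3LYP-D3(BJ)/def2-TZVP//B3LYP-D3(BJ)/def2-SVP in the gas phase and a -52.8 kcal/mol reaction energy between the separate, relaxed molecules of the two sides, in electronic energy at M06-2X/6-311+G(d,p)//B3LYP-D3(BJ)/def2-SVP in the gas phase. Then come a -56.8 kcal/mol reaction energy between the separate, relaxed molecules of the two sides, in electronic energy at PBE0-D3(BJ)/def2-TZVP//B3LYP-D3(BJ)/def2-SVP in the gas phase and a -53.8 kcal/mol reaction energy between the separate, relaxed molecules of the two sides, in electronic energy at ωB97M-V/def2-TZVP//B3LYP-D3(BJ)/def2-SVP in the gas phase. The row closes with a -54.3 kcal/mol reaction energy between the separate, relaxed molecules of the two sides, in electronic energy at ωB97X-D/def2-TZVP//B3LYP-D3(BJ)/def2-SVP in the gas phase.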